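`C[Si](C)(C)[C@H:1]1[CH:2]=[CH:7][O:9]1>>C[Si](C)(C)/[CH:1]=[CH:2]/[CH:7]=[O:9]`

`FC(F)(F)O[C@H:1]1[CH:2]=[CH:7][O:9]1>>FC(F)(F)O/[CH:1]=[CH:2]/[CH:7]=[O:9]`

Read from left to right, both reactions drawn here are of one class: each is a four-electron ring opening of a 2H-oxete.

Both reactants share one core: a four-membered ring of three carbon atoms and one oxygen atom, with one carbon-carbon double bond in the ring. Around the ring the atoms run C1, C2, C7, O9; the double bond joins C2 and C7, and C1 carries one hydrogen and one substituent. In both reactions a single bond breaks, O9-C1, and the ring opens. In the same step C2-C1 rises to a double bond, C7-C2 drops to a single bond and O9-C7 rises to a double bond. The one group that differs stands directly on C1, an end of the breaking bond: silicon attaches it in the trimethylsilyl member, oxygen in the trifluoromethoxy member. Each product is an open-chain aldehyde, with C7 as the carbonyl carbon, O9 as its oxygen, and the group on C1 at the far end of a trans double bond.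

The geometries come from B3LYP-D3(BJ)/def2-SVP for both levels; the zero of both barriers is the reactant at its lowest located minimum; two barriers that lie 1.0 kcal/mol or less apart count as too close to call; the numbers compared are electronic energies in the gas phase.

The trimethylsilyl member comes to a barrier of 25.4 kcal/mol at B3LYP-D3(BJ)/def2-SVP, the trifluoromethoxy member to one of 16.5 kcal/mol: the trifluoromethoxy member has the lower one, by 8.9 kcal/mol.

At B3LYP-D3(BJ)/def2-TZVP the barrier is 23.0 kcal/mol for the trimethylsilyl member and 14.7 kcal/mol for the trifluoromethoxy member; the trifluoromethoxy member's is the lower by 8.3 kcal/mol.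

From B3LYP-D3(BJ)/def2-SVP to B3LYP-D3(BJ)/def2-TZVP the trimethylsilyl member's barrier moves by -2.4 kcal/mol and the trifluoromethoxy member's by -1.8 kcal/mol; with its sign, as the trifluoromethoxy member's barrier less the trimethylsilyl member's, the gap reads -8.9 kcal/mol and then -8.3 kcal/mol: a move of 0.6 kcal/mol.

Across 368 counted pairs of 264 reactions in this class, the median size of a barrier's move is 1.8 kcal/mol, that of a gap's move 0.3 kcal/mol; 0.6 kcal/mol or less holds for eight of ten gaps; 296 of the pairs have a gap that is called at B3LYP-D3(BJ)/def2-SVP: at B3LYP-D3(BJ)/def2-TZVP the order is kept in 291 of these, turned round in none and too close to call in 5; this pair is among those counted.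

Turning to a further pair of the class, the gap at B3LYP-D3(BJ)/def2-TZVP is estimated as the gap at B3LYP-D3(BJ)/def2-SVP, plus or minus 0.6 kcal/mol in eight cases of ten; the barriers themselves move at least twice as far: 1.8 kcal/mol in the median against 0.3 kcal/mol; the 0.6 kcal/mol comes from the spread of the gaps' moves and holds nothing of the error of either level.

For this pair the gap's move is 0.6 kcal/mol: within the 0.6 kcal/mol of eight in ten; the pair's order holds: the trifluoromethoxy member has the lower barrier at B3LYP-D3(BJ)/def2-SVP and at B3LYP-D3(BJ)/def2-TZVP.

How often such an estimate holds was counted on some computed cases of the class; for further cases it may hold less often.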